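Which bonds, named by their atom labels, have to be made and broken in `N#C[C:8]#[N+:5][N-:1]c1ccccc1.N#CC[N:7]=[CH2:3]>>N#CC[N:7]1[C:8](C#N)=[N:5][N:1](c2ccccc2)[CH2:3]1`, what is each molecule, and what sits at the reacting atoms?

As drawn, from left to right, this step is a 1,3-dipolar cycloaddition of a nitrile imine to an imine.

The bonds to make are two: C8-N7 and N1-C3. No atom leaves its partner, and what is gone lies within two multiple bonds: C8-N5, drawn triple on the left, is drawn double on the right, and N7-C3 drops to a single bond.

The left side holds two molecules. The nitrile imine is a chain of three reacting atoms, with C8 joined to N5 by the triple bond and N5 joined to N1 by a single bond. N5 carries a formal plus charge and N1 a formal minus charge. C8 bears a cyano group and N1 a phenyl ring. C8 and N1, the two ends of that chain, are the atoms that take the new bonds. The imine has its double bond between N7 and C3: C3 is a methylene end with two hydrogens, and N7 bears a cyanomethyl group.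

The right side is one neutral molecule, built on a five-membered ring of three nitrogens and two carbons, in the order N7, C8, N5, N1, C3 and back to N7. The formal charges on N5 and N1 are gone. N7 has three carbon neighbours: C8, C3 and the methylene carbon of the cyanomethyl group. N1 is bonded to N5, C3 and the phenyl ring, and C3 is a methylene group between N1 and N7.

Both levels are run on one set of geometries, from B3LYP-D3(BJ)/def2-SVP; each reaction energy is taken between the separate, relaxed molecules of the two sides; all energies are electronic energies in the gas phase.

This step's reaction energy reads -58.6 kcal/mol at B3LYP-D3(BJ)/def2-SVP and -63.6 kcal/mol at ωB97M-V/def2-TZVP: a shift of -5.0 kcal/mol.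

For this class (49 counted steps), the shift has its median at -3.0 kcal/mol; -4.9 kcal/mol to -1.7 kcal/mol holds eight of ten; among those counted, this step lies under that span.

For a further step in this class, the estimate of the reaction energy at ωB97M-V/def2-TZVP is the value at B3LYP-D3(BJ)/def2-SVP less 3.0 kcal/mol, allowing 1.9 kcal/mol (how far that span reaches from its median); what the margin covers is the shift's spread among the counted steps, not the error of either level.

For this step the rule yields -58.6 kcal/mol less 3.0 kcal/mol, that is -61.6 kcal/mol, against -63.6 kcal/mol at ωB97M-V/def2-TZVP, a gap of 2.0 kcal/mol, outside the margin.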